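`COC(OC)[N+:6](=[CH2:3])[B-:2](F)(F)[CH2:4]/[CH:5]=[CH:8]/C>>COC(OC)[N:6]([CH2:3][C@@H:8](C)[CH:5]=[CH2:4])[B:2](F)F`

`C/[CH:8]=[CH:5]/[CH2:4][B-:2](F)(F)[N+:6](C1CC1)=[CH2:3]>>C[C@H:8]([CH2:3][N:6](C1CC1)[B:2](F)F)[CH:5]=[CH2:4]`

As drawn, from left to right, either reaction is a transfer of the allyl group from boron to the imine carbon within the adduct of an allylborane with an imine, over a ring of six, giving an aminoborane.

The single change between the two structures is the group on N6: the dimethoxymethyl member carries there a carbon bearing two methoxy groups and one hydrogen, and the cyclopropyl member carries a ring of three carbons, attached through one of them. The rest of the two drawings is the same. Each reactant has a positive formal charge on N6 and a negative one on B2, which are bonded to each other. N6 is also doubly bonded to the methylene carbon C3. B2 bears two fluorines and the chain of C4, C5 and C8, in which C5 and C8 share a trans double bond and C8 bears a methyl group. In both reactions C8-C3 forms and C4-B2 breaks. C5-C4 rises to a double bond, while C8-C5 and N6-C3 each drop to a single bond. N6 stands in neither the forming nor the breaking bond, but it is bonded directly to C3 and to B2, so the changed group sits next to both of those atoms. Each product has N6 bonded to the changed group, to a difluoroboryl group and to C3. C3 is attached to the stereocentre C8, which holds a methyl group and the terminal vinyl group of C5 and C4.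

Two barriers that lie 1.0 kcal/mol or less apart count as too close to call; the zero of both barriers is the reactant at its lowest located minimum; the barriers are given in electronic energy, in the gas phase; one set of geometries, from B3LYP-D3(BJ)/def2-SVP, serves both levels.

At B3LYP/def2-SVP the barrier is 3.7 kcal/mol for the dimethoxymethyl member and 8.5 kcal/mol for the cyclopropyl member; the dimethoxymethyl member's is the lower by 4.8 kcal/mol.

At B3LYP-D3(BJ)/def2-SVP one finds a barrier of 2.2 kcal/mol for the dimethoxymethyl member and of 6.6 kcal/mol for the cyclopropyl member, a gap of 4.4 kcal/mol with the dimethoxymethyl member as the lower.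

Set against B3LYP/def2-SVP, B3LYP-D3(BJ)/def2-SVP moves the dimethoxymethyl member's barrier by -1.5 kcal/mol and the cyclopropyl member's by -1.9 kcal/mol; taken as the cyclopropyl member's barrier less the dimethoxymethyl member's, the gap is +4.8 kcal/mol at B3LYP/def2-SVP and +4.4 kcal/mol at B3LYP-D3(BJ)/def2-SVP, a move of 0.4 kcal/mol.

With 182 pairs of 134 reactions of this class counted, the same change of level moves a barrier by 1.4 kcal/mol in the median and a pair's gap by 0.4 kcal/mol, sizes without sign; eight of ten gaps move by 1.5 kcal/mol or less; of the 113 pairs whose gap is called at B3LYP/def2-SVP, the order at B3LYP-D3(BJ)/def2-SVP is the same in 99, the reverse in none and too close to call in 14; this pair is one of those counted.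

If a further pair of this class is in question, carry the gap over from B3LYP/def2-SVP to B3LYP-D3(BJ)/def2-SVP unchanged and allow 1.5 kcal/mol, which covers eight cases of ten; against a gap's 0.4 kcal/mol, a barrier's own median move is 1.4 kcal/mol: twice as much or more; the 1.5 kcal/mol comes from the spread of the gaps' moves and says nothing of the error of either level.

For this pair the gap's move is 0.4 kcal/mol: within the 1.5 kcal/mol that covers eight cases of ten; the pair's order holds: the dimethoxymethyl member has the lower barrier at B3LYP/def2-SVP and at B3LYP-D3(BJ)/def2-SVP.

How often such an estimate holds was counted on some computed cases of the class; for further cases it may hold less often.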